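`O=[c:7]1[o:4][c:8](-c2ccc(-c3cc(F)cc(F)c3)o2)[n:1][s:6]1>>O=[C:7]=[O:4].Fc1cc(F)cc(-c2ccc([C:8]#[N+:1][S-:6])o2)c1`

`O=[c:7]1[o:4][c:8](-c2ccc(Oc3ccccc3)o2)[n:1][s:6]1>>O=[C:7]=[O:4].c1ccc(Oc2ccc([C:8]#[N+:1][S-:6])o2)cc1`

The two reactions drawn here belong to one class: read from left to right, each is a loss of carbon dioxide from a 1,3,4-oxathiazol-2-one to a nitrile sulfide.

Same in both: a five-membered heterocycle holding sulfur, nitrogen, oxygen and two carbons, joined by a carbon-carbon bond to a furan ring. Atom by atom, the heterocycle runs O4, C8, N1, S6, C7 and back to O4. C7 carries the exocyclic carbonyl oxygen, and C8 carries the furan. Both members break the same two bonds, C8-O4 and S6-C7, and no new bond forms between atoms that were apart. C7-O4 rises to a double bond, and with the exocyclic oxygen on C7 that fragment leaves as carbon dioxide. C8, N1 and S6 stay joined as a chain on the furan. C8-N1 is drawn as a triple bond in that product, N1 has a formal positive charge and S6 a formal negative charge, so the second product is the nitrile sulfide.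

What differs is the substituent on the furan. The furan has two ring carbons next to its oxygen: one holds C8, the other holds the changed group. In the 3,5-difluorophenyl member that carbon bonds directly to a phenyl ring with fluorines at both meta positions. In the phenoxy member it bonds to an oxygen linked to an unsubstituted phenyl ring. So the changed group sits further off: on no atom that gains or loses a bond and next to none of them, across the furan oxygen from the carbon holding C8.

Two barriers that lie 1.0 kcal/mol or less apart count as too close to call; the two barriers have the same kind of zero: the reactant at its lowest located minimum; the energies in both media rest on the geometries optimised in the gas phase; all barriers here are electronic energies from one level, B3LYP-D3(BJ)/def2-SVP.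

The 3,5-difluorophenyl member comes to a barrier of 35.4 kcal/mol in the gas phase, the phenoxy member to one of 32.3 kcal/mol; the gap is 3.1 kcal/mol, and the lower barrier is the phenoxy member's.

The barriers in a conductor-like polarizable continuum model of toluene are 35.5 kcal/mol for the 3,5-difluorophenyl member and 31.0 kcal/mol for the phenoxy member; the gap is 4.5 kcal/mol, and the lower barrier is the phenoxy member's.

The barriers move by +0.1 kcal/mol for the 3,5-difluorophenyl member and by -1.3 kcal/mol for the phenoxy member between the gas phase and the conductor-like model of toluene; the phenoxy member's barrier less the 3,5-difluorophenyl member's makes a gap of -3.1 kcal/mol before the change and of -4.5 kcal/mol after, a move of 1.4 kcal/mol.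

For the 189 pairs counted in this class, which 157 reactions make up, the same change of medium moves a barrier by 0.5 kcal/mol in the median and a pair's gap by 0.3 kcal/mol, sizes without sign; eight of ten gaps move by 0.6 kcal/mol or less; counted over the 73 pairs whose gap is called in the gas phase: the same order in the conductor-like model of toluene in 63, the other order in none, too close to call in 10; this pair is one of those counted.

For a further pair of this class, take the gap in the gas phase as the estimate of the gap in the conductor-like model of toluene, usually to within 0.6 kcal/mol; a single barrier moves further, though by less than twice as much: 0.5 kcal/mol in the median against 0.3 kcal/mol; the 0.6 kcal/mol comes from the spread of the gaps' moves and says nothing of the error of the continuum model.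

This pair's own move of the gap, 1.4 kcal/mol, lies beyond the 0.6 kcal/mol that covers eight cases of ten; the pair's order holds: the phenoxy member has the lower barrier in the gas phase and in the conductor-like model of toluene.

How often such an estimate holds was counted on some computed cases of the class; for further cases it may hold less often.

B3LYP-D3(BJ)/def2-SVP puts the gas-phase barriers too low: on the same geometries ωB97M-V/def2-TZVP gives 43.9 kcal/mol for the 3,5-difluorophenyl member and 37.8 kcal/mol for the phenoxy member.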